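Take the bonds that have to be made and broken in `C[C@@H]1[C@H](O)[CH2:1][O:4]1>>C[C@@H]1[C@H](O)[C-:1]=[O+:4]1.[H][H]`: H1a-H1b has to be made, C1-H1a and C1-H1b have to be broken, and O4-C1 gains double-bond character. Steps of two public data sets, computed anew, with the same pattern of forming, breaking and order-changing bonds between the same elements make up its class. The reactant, `C[C@H]1[O:4][CH2:1][C@H]1O`, is an oxetane, a four-membered ring of three carbons and one oxygen. That ring oxygen is O4. C1 is the ring methylene carbon and carries H1a and H1b. It has two ring neighbours: O4 on one side, and on the other the ring carbon that bears the hydroxyl group. The remaining neighbour of O4 is the ring carbon that bears the methyl group, and this carbon is bonded in turn to the hydroxyl-bearing carbon, which closes the ring. These two substituted ring carbons are stereocentres, and each is drawn with the same configuration on both sides of the reaction. The hydroxyl group and the methyl group take no part in the bond changes as drawn. Both hydrogens come from the same carbon, C1, and no second molecule is involved: the step starts from one molecule and gives two. H1a and H1b bond to each other and make the hydrogen molecule `[H][H]`. What is new in the other product, `C[C@H]1[O+:4]=[C-:1][C@H]1O`, is a double bond between O4 and C1 inside the four-membered ring, with a formal positive charge on O4, and a formal negative charge on C1, which now bears no hydrogen. Counted from the minimum at the reactant end of the path: electronic energies, gas phase, geometries from B3LYP-D3(BJ)/def2-SVP throughout. 86.6 kcal/mol at B3LYP/def2-SVP, 85.7 kcal/mol at B3LYP-D3(BJ)/def2-SVP: this step's barrier moves by -0.9 kcal/mol between the two. In its class, 75 steps computed alike, the same change comes to -0.7 kcal/mol in the median and to between -0.9 kcal/mol and -0.5 kcal/mol in eight of ten: this step lies at the lower edge of that span. The barrier at B3LYP/def2-SVP with the class's median added came within 0.2 kcal/mol of the barrier at B3LYP-D3(BJ)/def2-SVP in eight of ten or more of these steps: allow for as much on a next step of the class. For this step the sum is 85.9 kcal/mol and the barrier at B3LYP-D3(BJ)/def2-SVP 85.7 kcal/mol: 0.2 kcal/mol apart, within the allowance; without the median added the miss is 0.9 kcal/mol; this step is one of the 75 steps counted.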